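The bonds to be made and broken, named by atom label, are read from this drawing: `[CH:4]#[N+:5][NH-:3].CCOC(=O)[C:2]#[CH:9]>>CCOC(=O)[c:2]1[nH:3][n:5][cH:4][cH:9]1`. The step drawn here, read from left to right, is a 1,3-dipolar cycloaddition of a nitrile imine to an alkyne.

Two bonds have to be made: C4-C9 and N3-C2. No bond between labelled atoms is drawn as broken outright. C4-N5 and C9-C2 are triple bonds on the left and ring bonds on the right. The nitrile imine is a chain of three heavy atoms, C4, N5 and N3. C4 is its carbon end and carries one hydrogen. N5 in the middle carries a positive charge, and N3 carries a negative charge and one hydrogen. The other partner is the ethyl ester of propiolic acid, whose alkyne carbons are C9 and C2. C9 is the end carbon, with one hydrogen, and C2 is bonded to the carbonyl carbon of the ester group. The product is a neutral pyrazole, a five-membered ring that runs C2, N3, N5, C4, C9 and back to C2. In that ring the ester group stands on C2, which is bonded to N3. N3 carries a hydrogen, N5 carries none, and C4 and C9 carry one each.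

The comparison is of electronic energies in the gas phase; the geometries come from B3LYP-D3(BJ)/def2-SVP and stay the same at both levels; a reaction energy is the difference between the separate, relaxed molecules of the two sides. At B3LYP-D3(BJ)/def2-SVP this step's reaction energy is -119.1 kcal/mol; at B3LYP-D3(BJ)/def2-TZVP it is -110.6 kcal/mol: the reaction energy shifts by +8.5 kcal/mol. In this class, with 384 steps counted, the shift has a median of +8.7 kcal/mol, eight of ten from +7.9 kcal/mol to +10.2 kcal/mol; this step is among those counted and lies inside that span. For a further step of this class, the class's rule gives that step's reaction energy at B3LYP-D3(BJ)/def2-TZVP as the one at B3LYP-D3(BJ)/def2-SVP plus 8.7 kcal/mol, usually to within 1.5 kcal/mol, that span's farthest reach from its median; what the margin covers is the shift's spread among the counted steps, not the error of either level. Worked on this step, -119.1 kcal/mol plus 8.7 kcal/mol makes -110.4 kcal/mol, against -110.6 kcal/mol at B3LYP-D3(BJ)/def2-TZVP, a gap of 0.2 kcal/mol, inside the margin.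

How often such an estimate holds was counted on some computed cases of the class; for further cases it may hold less often.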